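A: How far apart do the two reacting carbons stand at the saddle point, and how high is that transition state? Here is the step: `O=C(OC)c1c(OC[CH:9]=[CH2:2])[c:8]c(cc1)NCc1cc(cc(Cl)c1O)Cl>>C(=O)(c1c2[c:8]([C@@H:9]([CH2:2])CO2)c(NCc2c(c(Cl)cc(c2)Cl)O)cc1)OC`

B: Which bonds change between the two sides?

A: One bond forms, C9-C8, and it joins the ring carbon C8 to the alkene carbon C9. C2-C9 turns into a single bond.

B: What stands around those atoms?

A: In the reactant, C8 carries no hydrogen and lies between two ring carbons, one bearing the oxygen of the allyl group, the other bearing the nitrogen. C9 bears the methylene attached to that oxygen, and C2 is the terminal methylene of the alkene. The ester group sits on the ring carbon next to the oxygen-bearing one. In the product, C2 is the radical carbon.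

A: What happens here is a closure of a five-membered ring by an aryl radical on an allyl group.

B: So, at the transition state, how close are C8 and C9, and does C2-C9 look like the alkene or like the single bond?

A: The optimised saddle point has C9-C8 of length 2.32 Å in the transition state, alongside a C2-C9 distance of 1.34 Å in the transition structure.

B: And the two sides, for comparison?

A: The alkene bond has C2-C9 at 1.32 Å at the path's reactant end. The new bond comes with C9-C8 at 1.52 Å in the path's last minimum, next to a C2-C9 distance of 1.49 Å at the path's end.

B: How high is the transition state, then?

A: For the energies, counting starts at the reactant-side minimum, with gas-phase electronic energy. Both geometries and energies were produced by the neural network potential OrbMol v2. The calculation finds a barrier of 4.7 kcal/mol. The barrier comes from a single initial conformer.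

B: And where does the step finish?

A: It comes out with a -32.2 kcal/mol reaction energy between the two end minima. The potential stands in for ωB97M-V with def2-TZVPD.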